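`CC(C)/[CH:7]=[S+:3]/[O-:1].C[C:6](C)=[CH:2]C(F)(F)F`

An isopropyl group and a hydrogen sit on C7 of the sulfine, and C7 is doubly bonded to S3, which carries O1. S3 bears a formal positive charge and O1 a formal negative one. In the alkene, C6 bears two methyl groups, and C2 bears a hydrogen and the trifluoromethyl group. The whole step is drawn as `CC(C)/[CH:7]=[S+:3]/[O-:1].C[C:6](C)=[CH:2]C(F)(F)F>>CC(C)[C@@H:7]1[S:3][O:1][C:6](C)(C)[C@@H:2]1C(F)(F)F`.

As drawn, from left to right, this step is a 1,3-dipolar cycloaddition of a sulfine (a thiocarbonyl oxide) to an alkene.

What changes in the drawing? Two bonds form, C7-C2 and O1-C6. C2-C6 drops to a single bond, and C7-S3 drops to a single bond. The five-membered ring of the product holds C7, S3, O1, C6 and C2.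

What might one anticipate from these structures? The forecaster judged the sulfine to be a soft and weakly polarised dipole. It expected only a weak electronic push from that. The forecaster reasoned that bending both partners into the ring geometry would cost real energy. It expected a further price for the fully substituted carbon that the new bond would create at C6. The forecaster concluded that the barrier should stand above those of well-matched dipole additions. The forecaster reasoned that trading two pi bonds for two sigma bonds would be decidedly downhill. It expected the weak carbon-sulfur pi bond to help. It expected the neighbouring tertiary and quaternary ring carbons to pull some of that back. The forecaster concluded that the step should be clearly exothermic without being extreme.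

How high is the saddle point, then? The level is ωB97M-V/def2-TZVP//B3LYP-D3(BJ)/def2-SVP in the gas phase and the energies are given in electronic energy, unless something else is named; a barrier is counted from the separated molecules. The calculation gives a barrier of 17.7 kcal/mol in electronic energy above the separated molecules at ωB97M-V/def2-TZVP//B3LYP-D3(BJ)/def2-SVP in the gas phase. The blind forecast of 23.0 kcal/mol for the barrier in electronic energy above the separated molecules at ωB97M-V/def2-TZVP//B3LYP-D3(BJ)/def2-SVP in the gas phase lies 5.3 kcal/mol over the calculated value.

What happens to that barrier in other kinds of energy? The series opens with a barrier of 19.2 kcal/mol in electronic energy with zero-point energy above the separated molecules at ωB97M-V/def2-TZVP//B3LYP-D3(BJ)/def2-SVP in the gas phase. Next comes a barrier of 18.5 kcal/mol in enthalpy above the separated molecules at ωB97M-V/def2-TZVP//B3LYP-D3(BJ)/def2-SVP in the gas phase. The free energy appears as a barrier of 33.6 kcal/mol in free energy (harmonic, 1 atm) above the separated molecules at ωB97M-V/def2-TZVP//B3LYP-D3(BJ)/def2-SVP in the gas phase. Treating the low modes separately yields a barrier of 34.0 kcal/mol in free energy (low modes after Grimme, 1 atm) above the separated molecules at ωB97M-V/def2-TZVP//B3LYP-D3(BJ)/def2-SVP in the gas phase.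

The standard state of a free energy for dissolved species is the reference concentration at which each molecule is counted, here the molar scale in place of the pressure of a gas. On that footing the calculation has a barrier of 31.7 kcal/mol in free energy (harmonic, 1 M) above the separated molecules at ωB97M-V/def2-TZVP//B3LYP-D3(BJ)/def2-SVP in the gas phase. Its counterpart is a barrier of 32.1 kcal/mol in free energy (low modes after Grimme, 1 M) above the separated molecules at ωB97M-V/def2-TZVP//B3LYP-D3(BJ)/def2-SVP in the gas phase.

What do other levels make of the same geometries? The barrier in electronic energy above the separated molecules in the gas phase, always with the saddle point and the minima on both sides as optimised at B3LYP-D3(BJ)/def2-SVP, comes to 5.1 kcal/mol at B3LYP-D3(BJ)/def2-SVP, 5.7 kcal/mol at B3LYP-D3(BJ)/6-31G(d), 16.9 kcal/mol at B3LYP-D3(BJ)/def2-TZVP, 8.0 kcal/mol at M06-2X/6-31G(d) and 17.7 kcal/mol at ωB97M-V/def2-TZVP. Set against the geometry's own level, in electronic energy in the gas phase, the change from B3LYP-D3(BJ)/def2-SVP to B3LYP-D3(BJ)/6-31G(d)//B3LYP-D3(BJ)/def2-SVP moves the barrier, counted from the separated molecules, by 0.6 kcal/mol, which counts as about the same. The next comparison runs the same way: in electronic energy in the gas phase, the change from B3LYP-D3(BJ)/def2-SVP to B3LYP-D3(BJ)/def2-TZVP//B3LYP-D3(BJ)/def2-SVP raises the barrier, counted from the separated molecules, by 11.8 kcal/mol. The remaining one is this: in electronic energy in the gas phase, the change from B3LYP-D3(BJ)/def2-SVP to M06-2X/6-31G(d)//B3LYP-D3(BJ)/def2-SVP raises the barrier, counted from the separated molecules, by 2.8 kcal/mol.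

Continuum media close the comparison. Going from the gas phase to a conductor-like polarizable continuum model of toluene at B3LYP-D3(BJ)/def2-SVP, in electronic energy, raises the barrier, counted from the separated molecules, by 1.9 kcal/mol. Going from the gas phase to the SMD (solvation model based on density) continuum model of toluene at B3LYP-D3(BJ)/def2-SVP, in electronic energy, raises the barrier, counted from the separated molecules, by 2.7 kcal/mol. Going from the gas phase to a conductor-like polarizable continuum model of acetonitrile at B3LYP-D3(BJ)/def2-SVP, in electronic energy, raises the barrier, counted from the separated molecules, by 3.5 kcal/mol. Going from the gas phase to the SMD (solvation model based on density) continuum model of acetonitrile at B3LYP-D3(BJ)/def2-SVP, in electronic energy, raises the barrier, counted from the separated molecules, by 3.5 kcal/mol.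

Where does the step lead? The path ends with a -26.1 kcal/mol reaction energy in electronic energy between the minima at the two ends of the path at ωB97M-V/def2-TZVP//B3LYP-D3(BJ)/def2-SVP in the gas phase. The geometry's own level gives a -30.5 kcal/mol reaction energy in electronic energy between the minima at the two ends of the path at B3LYP-D3(BJ)/def2-SVP in the gas phase. The calculation also has a -35.1 kcal/mol reaction energy in electronic energy between the separate, relaxed molecules of the two sides at ωB97M-V/def2-TZVP//B3LYP-D3(BJ)/def2-SVP in the gas phase. The blind forecast of -28.0 kcal/mol for the reaction energy in electronic energy between the separate, relaxed molecules of the two sides at ωB97M-V/def2-TZVP//B3LYP-D3(BJ)/def2-SVP in the gas phase lies 7.1 kcal/mol over the calculated value.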